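I make molecules for a living, so I start from what I can draw. At the reactant end of the path there are two molecules. One is `[CH2:7]=[N+:3]1CCC(=O)[N-:4]1`, a five-membered ring with two neighbouring nitrogens and a carbonyl group. In it N3 bears the positive charge and a double bond to the methylene carbon C7, while N4 bears the negative charge and is bonded to the carbonyl carbon. The other is `[CH:9]#[C:2]B(OC)OC`, an alkyne in which C9 bears the hydrogen and C2 bears the boron with its two methoxy groups. With labels on the atoms, the step is drawn as `O=C1CC[N+:3](=[CH2:7])[N-:4]1.COB(OC)[C:2]#[CH:9]>>COB(OC)[C:2]1=[CH:9][CH2:7][N:3]2CCC(=O)[N:4]21`. As drawn, from left to right, this step is a 1,3-dipolar cycloaddition of an azomethine imine to an alkyne.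

The product `COB(OC)[C:2]1=[CH:9][CH2:7][N:3]2CCC(=O)[N:4]12` has two five-membered rings that share the nitrogen-nitrogen bond, and both formal charges are gone. Two bonds form: C7-C9 and N4-C2. The new ring holds C2, C9, C7, N3 and N4. C7-N3 drops to a single bond, and C9-C2 drops to a double bond. In the drawing C2 holds on to its boron and C9 to its hydrogen. Those are the atoms to follow along the path.

Two conventions come in here. Unless something else is named, an energy here is an electronic energy at B3LYP-D3(BJ)/def2-SVP in the gas phase, and a barrier is counted from the complex of the two partners. Bond orders are Wiberg bond orders in the IAO basis and charges are IAO charges.

With the eye on C7-C9 and N4-C2, the calculation has it that 26% into the stretch of the path in which the bonds change, the electronic energy at B3LYP-D3(BJ)/def2-SVP in the gas phase stands at 11.1 kcal/mol above the complex of the two partners; C7-C9 is 2.09 Å long (bond order 0.36), N4-C2 is 2.57 Å long (0.16). Where does the transition state lie? The transition state lies at 29% of the stretch of the path in which the bonds change. How high is it? The calculation finds a barrier in electronic energy above the complex of the two partners at B3LYP-D3(BJ)/def2-SVP in the gas phase that comes to 11.3 kcal/mol. Beside it stands a barrier in electronic energy above the complex of the two partners at ωB97M-V/def2-TZVP//B3LYP-D3(BJ)/def2-SVP in the gas phase that comes to 15.0 kcal/mol. How far have the two forming bonds come there in bond order? The two forming bonds have made 29% of their change in bond order at the transition state, on average: by that measure (under 40% early, over 60% late) it is early; where it lies on the way, in per cent of the stretch, is another measure. Which of C7-C9 and N4-C2 has come further at that point? At the transition state, C7-C9 is further along than N4-C2.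

Now to the atoms C7, C9, N4 and C2 on the other side of the transition state: in the calculation, 51% into the stretch of the path in which the bonds change, the electronic energy at B3LYP-D3(BJ)/def2-SVP in the gas phase stands at 3.7 kcal/mol above the complex of the two partners; C7-C9 is 1.61 Å long (bond order 0.85), N4-C2 is 2.38 Å long (0.36). At 51% of that stretch the path is not yet at its end: the energy there lies 48.9 kcal/mol above the minimum at the product end of the path. The calculation gives a -45.2 kcal/mol reaction energy in electronic energy between the minima at the two ends of the path at B3LYP-D3(BJ)/def2-SVP in the gas phase. Do C7-C9 and N4-C2 change together, or one after the other? Along the path N4-C2 lags behind C7-C9. C7-C9 is half changed at 33% of the stretch of the path in which the bonds change, and N4-C2 is half changed at 68% of that stretch.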